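`[CH:7]#[N+:3][S-:2].CS[CH:8]=[CH2:4]>>CS[C@H:8]1[CH:7]=[N:3][S:2][CH2:4]1`

`C1COC([C:7]#[N+:3][S-:2])O1.CS[CH:8]=[CH2:4]>>CS[C@@H:8]1[C:7](C2OCCO2)=[N:3][S:2][CH2:4]1`

The two reactions shown share their class: either one, taken from left to right as drawn, is a 1,3-dipolar cycloaddition of a nitrile sulfide to an alkene.

The two reactions differ at one position: C7 bears a hydrogen atom in the hydrogen member and a 1,3-dioxolan-2-yl group in the 1,3-dioxolan-2-yl member. On the left-hand side of each reaction stand two molecules. One is the nitrile sulfide, an open chain C7, N3, S2 with a triple bond C7-N3, a positive formal charge on N3 and a negative formal charge on S2. The other, the same in both members, is an alkene with a double bond C8-C4: C8 carries a methylthio group, and C4 is a methylene end. On the right-hand side of each reaction stands one molecule, built around a five-membered ring of three carbons, one nitrogen and one sulfur. The ring runs C8, C7, N3, S2, C4 and back to C8. Two bonds are new there, C7-C8 and S2-C4. No bonded pair of atoms is parted. C7-N3 is double on this side, C8-C4 is single, and the formal charges on N3 and S2 are gone. The changed group stands directly on C7, an atom whose bonds change, on both sides: the 1,3-dioxolan-2-yl group is joined to C7 through the ring carbon between its two oxygens, and on the right-hand side C7 is a ring atom next to C8 and N3.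

Only the kind of energy changes; level and medium stay B3LYP-D3(BJ)/def2-SVP and the gas phase; both reaction energies are defined alike: the difference between the separate, relaxed molecules of the two sides, with the left-hand side subtracted; lower means more negative or less positive, and a lower member is named only where the two differ by more than 1.0 kcal/mol; the same structures, optimised at B3LYP-D3(BJ)/def2-SVP, are used for both kinds of energy, and the harmonic frequencies come from that level; zero-point correction means adding, for each molecule, the energy that its harmonic vibrations keep at absolute zero. The reaction energies in electronic energy are -46.0 kcal/mol (the hydrogen member) and -48.7 kcal/mol (the 1,3-dioxolan-2-yl member); the two differ by 2.7 kcal/mol, with the 1,3-dioxolan-2-yl member the lower. In the zero-point-corrected energy, -41.3 kcal/mol is computed as the reaction energy of the hydrogen member, -44.8 kcal/mol as that of the 1,3-dioxolan-2-yl member; the 1,3-dioxolan-2-yl member's reaction energy is the lower of the two, by 3.5 kcal/mol. Run the 1,3-dioxolan-2-yl member's reaction forwards and the hydrogen member's backwards, on paper: the energy of that exchange is the 1,3-dioxolan-2-yl member's reaction energy less the hydrogen member's. The hydrogen member's reaction energy shifts by +4.7 kcal/mol between electronic energy and the zero-point-corrected energy; the 1,3-dioxolan-2-yl member's shifts by +3.9 kcal/mol; the difference reads -2.7 kcal/mol in electronic energy and -3.5 kcal/mol in the zero-point-corrected energy and so changes by 0.8 kcal/mol. From 621 reactions of this class 1,131 pairs were formed and counted: a reaction energy shifts by 3.9 kcal/mol in the median, a difference by 0.3 kcal/mol (sizes only); eight in ten differences change by 0.7 kcal/mol at most; of 879 pairs with a lower member in electronic energy, that member is still the lower in the zero-point-corrected energy in 833, the other one in none, and the call is too close in 46; this pair is part of that count. In the case of one more pair from this class, the difference in electronic energy serves as the estimate in the zero-point-corrected energy, to within 0.7 kcal/mol eight times out of ten; in 833 of the 879 ranked pairs the lower member stays the same; the 0.3 kcal/mol of a difference compares with 3.9 kcal/mol for a reaction energy on its own: at least double; whether the harmonic treatment is right in itself, these counts do not say. In this pair the difference changes by 0.8 kcal/mol, outside the rule's 0.7 kcal/mol; the 1,3-dioxolan-2-yl member stays the lower member, in electronic energy and in the zero-point-corrected energy.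

How often such an estimate holds was counted on some computed cases of the class; for further cases it may hold less often.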